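Groups on the reacting atoms, straight off the drawing `N#Cc1cccc([C:9]#[N+:4][O-:3])c1.COC(=O)[C:2]#[C:5]C(F)(F)F>>COC(=O)[c:2]1[c:9](-c2cccc(C#N)c2)[n:4][o:3][c:5]1C(F)(F)F`: C9 carries a benzene ring with a cyano group meta to it, C2 carries a methyl ester through its carbonyl carbon, and C5 carries a trifluoromethyl group. The step drawn here, read from left to right, is a 1,3-dipolar cycloaddition of a nitrile oxide to an alkyne.

Left side: `N#Cc1cccc([C:9]#[N+:4][O-:3])c1` is the nitrile oxide, with the chain C9, N4, O3, a triple bond C9-N4, a formal plus charge on N4 and a formal minus charge on O3. Its partner `COC(=O)[C:2]#[C:5]C(F)(F)F` is the alkyne, with C2 and C5 as the two carbons of its triple bond and a different group on each end. Right side: `COC(=O)[c:2]1[c:9](-c2cccc(C#N)c2)[n:4][o:3][c:5]1C(F)(F)F` is a single neutral molecule, an isoxazole, whose five-membered ring runs C2, C9, N4, O3, C5 and back to C2, with the ring oxygen and ring nitrogen as neighbours. Two bonds form. The new bond C9-C2 joins the nitrile oxide carbon to the alkyne carbon that bears the ester. The new bond O3-C5 joins the oxygen to the alkyne carbon that bears the trifluoromethyl group. No drawn bond breaks: C9-N4 and C2-C5, both triple on the left, are ring bonds on the right. The formal charges on N4 and O3 are gone on the product side. On the finished ring the ester on C2 stands between the substituted benzene ring on C9 and the trifluoromethyl group on C5.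

Electronic energies in the gas phase are used throughout; by reaction energy is meant the difference between the separate, relaxed molecules of the two sides; only the level of the energy changes: the geometries are those of B3LYP-D3(BJ)/def2-SVP. This step's reaction energy reads -84.8 kcal/mol at B3LYP-D3(BJ)/def2-SVP and -77.1 kcal/mol at B3LYP-D3(BJ)/def2-TZVP: the reaction energy shifts by +7.7 kcal/mol. Over 231 counted steps of this class, the median shift is +6.5 kcal/mol and eight of ten fall between +5.4 kcal/mol and +7.7 kcal/mol; this step is among those counted and lies at the upper end of that span. Given a further step of the class, the class's rule gives its reaction energy at B3LYP-D3(BJ)/def2-TZVP as the one at B3LYP-D3(BJ)/def2-SVP plus 6.5 kcal/mol, allowing 1.2 kcal/mol (how far the span above reaches from its median); such a margin covers the move from one level to the other and says nothing of the error left at the second. On this step: -84.8 kcal/mol plus 6.5 kcal/mol gives -78.3 kcal/mol; at B3LYP-D3(BJ)/def2-TZVP the calculation gives -77.1 kcal/mol; 1.2 kcal/mol apart, inside the margin. B3LYP-D3(BJ)/def2-TZVP puts this step's reaction energy too high: on the same geometries ωB97M-V/def2-TZVP gives -88.8 kcal/mol.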